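Student: What has to happen to the bonds in `C[C:8](=O)[NH:2]/[CH:7]=[N:6]\O>>[H]/[N:2]=[CH:7]/[N:6](O)[C:8](C)=O`, and how far does the barrier of such a step depend on the kind of calculation behind it?

Tutor: Let us take it patiently, from the drawing. C8-N6 has to be made and N2-C8 has to be broken. A carbon-nitrogen bond forms, a carbon-nitrogen bond breaks, a carbon-nitrogen single bond becomes a double bond and a carbon-nitrogen double bond becomes a single bond: this step and the other members of its class, steps that start from one molecule, taken from two public data sets and computed anew, share this pattern of bonds. In the steps of one class the same bonds change and the same ones share an atom; the members have at most 9 non-hydrogen atoms.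

Start with the reactant, a small open chain. C8 is the carbonyl carbon of an acetyl group, bearing a methyl group and the carbonyl oxygen, and this acetyl group sits on N2. N2 also carries one hydrogen and is joined by a single bond to C7. C7 carries one hydrogen and is joined by a double bond to N6, and N6 bears a hydroxyl group. In this step the acetyl group passes from N2 to N6, the other nitrogen of the chain. At the saddle point, the reacting atoms C8, N2, C7 and N6 form a ring of four atoms. N2-C7 rises to a double bond, and C7-N6 drops to a single bond. In the product, N6 bears the acetyl group beside its hydroxyl group, and N2 carries one hydrogen and the new double bond to C7.

Electronic energies in the gas phase, barriers from the minimum at the reactant end of the path; both levels on geometries from B3LYP-D3(BJ)/def2-SVP. Between M06-2X/def2-TZVP and ωB97M-V/def2-TZVP this step's barrier moves by -0.9 kcal/mol: from 68.0 kcal/mol to 67.1 kcal/mol. Its class, 83 steps computed alike, has a median of -1.7 kcal/mol for that change, with eight of ten from -2.7 kcal/mol to -1.2 kcal/mol: this step lies over the upper end of that span. What carries over to a next step computed alike is the barrier at M06-2X/def2-TZVP plus the class's median, with an allowance of 1.0 kcal/mol, as an estimate of the barrier at ωB97M-V/def2-TZVP: of the steps counted, eight of ten or more bear that out. Left as it stands, this step's 68.0 kcal/mol at M06-2X/def2-TZVP lies 0.9 kcal/mol from its barrier at ωB97M-V/def2-TZVP; with the median added the sum reads 66.3 kcal/mol and misses by 0.8 kcal/mol: within the allowance; the allowance is the longer of the span's two sides from the median, so a step beyond the end nearer the median can still lie within the allowance. This step belongs to the 83 steps counted.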